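`C[C:8](C)=[N:6]/[C:2](C)=[CH:5]/N`

A: Begin with the bonds. C8-C5 forms, and that is the only bond drawn new. Among the others, C2-C5 drops to a single bond, C2-N6 rises to a double bond, and C8-N6 drops to a single bond.

B: Give me the structures, so that I can place the labels.

A: The reactant is `C[C:8](C)=[N:6]/[C:2](C)=[CH:5]/N`. C8 bears two methyl groups and is doubly bonded to N6. N6 is singly bonded to C2, which bears one methyl group. C2 is doubly bonded to C5, and C5 bears the amino group and one hydrogen.

B: So the chain reads C8, N6, C2, C5, with two double bonds and a single bond between them. And the product?

A: It is `C[C:8]1(C)[N:6]=[C:2](C)[CH:5]1N`. The two chain ends are now joined, so a ring of four atoms closes. The one double bond left in the ring lies between N6 and C2.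

B: The reacting atoms at the saddle point are then the same four?

A: Yes, they form a ring of four atoms there.

B: Then I have three questions. Does the path hold an intermediate or run straight through? Where on it does the transition state lie? How high is the top?

A: On the course of the path, the calculation finds that the path runs in one stage.

B: Before you quote bond orders, tell me what kind they are.

A: Throughout, bond orders are Wiberg bond orders in the IAO basis and charges are IAO charges.

B: And the energies?

A: One convention covers them: barriers are counted from the minimum at the reactant end of the path; unless something else is named they are given in electronic energy, in the gas phase, at B3LYP-D3(BJ)/def2-SVP.

B: Now walk along the path. The thing to look at is the distance between the two chain ends, C8 and C5. Where do they stand at the top?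

A: The calculation gives that at 49% of the stretch of the path in which the bonds change the electronic energy at B3LYP-D3(BJ)/def2-SVP in the gas phase is 33.4 kcal/mol above the minimum at the reactant end of the path, with C8-C5 at 2.16 Å (bond order 0.46).

B: Is that point the saddle point itself?

A: By the calculation, the transition state lies at 49% of the stretch of the path in which the bonds change.

B: And in terms of bond changes?

A: There judged by how far the bond changes have come, the transition state is central.

B: Where does the new bond reach its own midpoint?

A: The calculation finds that C8-C5 is half changed at 51% of the stretch of the path in which the bonds change.

B: Go on beyond the top, toward the ring. I want to see the same pair of atoms again, and the energy with them.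

A: On the product side, at 73% of the stretch of the path in which the bonds change the electronic energy at B3LYP-D3(BJ)/def2-SVP in the gas phase is 26.0 kcal/mol above the minimum at the reactant end of the path, with C8-C5 at 1.89 Å (bond order 0.75).

B: That leaves the height. State it as a barrier.

A: The calculation gives a 33.4 kcal/mol barrier in electronic energy above the minimum at the reactant end of the path at B3LYP-D3(BJ)/def2-SVP in the gas phase.

B: Is there a second level on the same geometry?

A: Yes, and there the calculation gives a 32.7 kcal/mol barrier in electronic energy above the minimum at the reactant end of the path at ωB97M-V/def2-TZVP//B3LYP-D3(BJ)/def2-SVP in the gas phase.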